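How far along its path does the saddle point of this step lie, how does that go with the reaction energy, and does this step go with its class? Begin at the reactant end of the path, before any bond has started to change. The reaction as drawn, with its reacting atoms labelled, is `C[C:1]1=[C:6](OC(F)(F)F)[CH2:9][C:3](=O)[O:7][CH2:2]1>>C[C:1]([C:6](OC(F)(F)F)=[CH2:9])=[CH2:2].O=[C:3]=[O:7]`. The step drawn here, read from left to right, is a retro-hetero-Diels-Alder loss of carbon dioxide from a 3,6-dihydro-2-pyranone to a diene.

The reactant `C[C:1]1=[C:6](OC(F)(F)F)[CH2:9][C:3](=O)[O:7][CH2:2]1` holds one ring of six atoms. Going round it one meets C1, C6, C9, C3, O7 and C2, and C2 is bonded back to C1. C1 and C6 carry the ring's carbon-carbon double bond. C3 is the carbonyl carbon of the ring's ester group: it bears an exocyclic oxygen by a double bond, and it is bonded to the ring oxygen O7. C9 and C2 are both methylene carbons: C9 stands between C6 and C3, and C2 stands between C1 and O7.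

Now the groups on the reacting atoms. C1 bears a methyl group. C6 bears a trifluoromethoxy group, joined to the ring through its oxygen. These two groups therefore stand on the two ends of the ring's double bond. C9 and C2 carry hydrogens and no other substituent.

Two bonds break to open the ring. C9-C3 breaks, and C2-O7 breaks. C9-C3 joins a methylene to the carbonyl carbon, and C2-O7 joins the other methylene to the ring oxygen. Four bonds change their order in the same step. C9-C6 rises to a double bond, and C1-C2 rises to a double bond. O7-C3 rises to a double bond. C6-C1 drops to a single bond.

Two products leave the step. The fragment holding C3 and O7 is carbon dioxide, `O=[C:3]=[O:7]`, in which C3 carries two double bonds to oxygen, one of them to O7. The fragment holding C9, C6, C1 and C2 is the diene `[CH2:2]=[C:1](C)[C:6](=[CH2:9])OC(F)(F)F`. Its chain runs C9, C6, C1, C2, with a double bond at each end and a single bond in the middle. C9 and C2 are its methylene ends. The methyl group stays on C1 and the trifluoromethoxy group stays on C6, so both substituents sit on the inner carbons of the diene.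

A bond's progress is the share made of its change in Wiberg bond order from end to end of the path; the energies, electronic, in the gas phase, at B3LYP-D3(BJ)/def2-SVP, count from the minimum at the reactant end of the path. This step's barrier is 39.0 kcal/mol and its reaction energy -0.6 kcal/mol. At the saddle point C9-C3 measures 1.74 Å (bond order 0.65) and C2-O7 measures 2.19 Å (bond order 0.27). 52%: so far, on the mean, the two breaking bonds have come at the saddle point; over 409 steps of the class, computed alike, the median is 53%, and the middle eight tenths run from 50% to 56%: this step lies inside that span. Of these steps the half with a reaction energy of -0.4 kcal/mol or under has its saddle points at a median of 53%, the other half at 54%: within a point of each other: in this class the two halves do not part; this step is of the half with the lower reaction energies. Its class beside two others computed alike, in the order of their median reaction energies; each gives that median and the median of how far the bonds have come at the saddle points: 405 steps of the kind a 1,3-dipolar cycloaddition of a sulfine (a thiocarbonyl oxide) to an alkyne: -57.5 kcal/mol, 30%; 43 steps of the kind a 4 pi electrocyclic ring closure of a pentadienyl cation: -19.5 kcal/mol, 29%; this step's own class, 409 steps: -0.4 kcal/mol, 53%. Of every 100 steps of this step's class 0 have the bond in C9-C3's place further along at the saddle point, 100 the one in C2-O7's place, and in 0 the two are level or no call can be made; in this step C2-O7 is the further along. On a next step of this step's class allow for 3 points to either side of the class's median: eight of ten or more of its steps lie within that. At the more reliable ωB97M-V/def2-TZVP the median reaction energy for the 1,3-dipolar cycloaddition of a sulfine to an alkyne would be about -50 kcal/mol in place of -57.5 kcal/mol.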